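`CC[C@@:9]1(c2ccccc2OC)[CH2:4][C:3](=O)[O:6]1>>CC[C:9](c1ccccc1OC)=[O:6].O=[C:3]=[CH2:4]`

`CC[C@@:9]1(c2ncco2)[CH2:4][C:3](=O)[O:6]1>>CC[C:9](c1ncco1)=[O:6].O=[C:3]=[CH2:4]`

The two reactions shown share their class: either one, taken from left to right as drawn, is a [2+2] cycloreversion of a beta-lactone to a ketene and a carbonyl compound.

One group separates the two structures: on C9, the 2-methoxyphenyl member carries a 2-methoxyphenyl group and the oxazol-2-yl member an oxazol-2-yl group. Each left-hand side is a single molecule, a beta-lactone, whose ring has four members. The ring atoms, in sequence, are C9, C4, C3 and O6, and C3 also bears a carbonyl oxygen. Each right-hand side consists of two molecules: a ketone, with C9 as its carbonyl carbon and O6 as its oxygen, and ketene, which holds C3, C4 and the oxygen on C3. In both members, two bonds break: C4-C9 and O6-C3. C4-C3 rises to a double bond, and C9-O6 rises to a double bond. C9 is drawn as a stereocentre on the left-hand side and carries no stereo mark on the right-hand side.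

The changed group is bound directly to C9 on each side: on a ring carbon of the lactone at the left, on the carbonyl carbon of the ketone at the right. C9 is thus an atom whose bonds change. The 2-methoxyphenyl group is a six-membered carbon ring with a methoxy group on the ring carbon next to the point of attachment. The oxazol-2-yl group is a five-membered ring holding one oxygen and one nitrogen, attached through the ring carbon between those two atoms. The ketene holds no part of the changed group and is the same molecule in both reactions.

The four reaction energies are computed at B3LYP-D3(BJ)/def2-SVP for the gas phase; reactants and products keep the structures optimised at B3LYP-D3(BJ)/def2-SVP, where their harmonic frequencies are computed as well; both reaction energies are defined alike: the difference between the separate, relaxed molecules of the two sides, with the left-hand side subtracted; lower means more negative or less positive, and a lower member is named only where the two differ by more than 1.0 kcal/mol; a molecule's zero-point-corrected energy takes in, beside the electronic energy, the energy that its harmonic vibrations keep at absolute zero.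

Taken in electronic energy, the reaction energy is 28.5 kcal/mol in the 2-methoxyphenyl member's case and 27.3 kcal/mol in the oxazol-2-yl member's; the difference comes to 1.2 kcal/mol, and the lower value belongs to the oxazol-2-yl member.

In the zero-point-corrected energy the reaction energy of the 2-methoxyphenyl member is 23.6 kcal/mol and that of the oxazol-2-yl member 22.1 kcal/mol, so that the oxazol-2-yl member lies 1.5 kcal/mol lower.

On paper, the oxazol-2-yl member's reaction forwards and the 2-methoxyphenyl member's backwards add up to an exchange, whose energy is the oxazol-2-yl member's reaction energy less the 2-methoxyphenyl member's.

The shifts from electronic energy to the zero-point-corrected energy are -4.9 kcal/mol (the 2-methoxyphenyl member) and -5.2 kcal/mol (the oxazol-2-yl member); the difference between the two changes by 0.3 kcal/mol, from -1.2 kcal/mol to -1.5 kcal/mol.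

Within the class (170 counted pairs from 138 reactions), a pair's difference changes by a median of 0.3 kcal/mol, against 5.2 kcal/mol for a reaction energy alone, both as sizes; in eight pairs out of ten the change is 0.6 kcal/mol or less; a lower member is named in electronic energy in 136 pairs; in the zero-point-corrected energy that member stays lower in 128, gives way in none, and the call is too close in 8; this pair was itself counted.

Looking ahead to the next pair of this class, the difference in electronic energy serves as the estimate in the zero-point-corrected energy, to within 0.6 kcal/mol eight times out of ten; the lower member stays the lower in 128 of 136 pairs that can be ranked; the 0.3 kcal/mol of a difference compares with 5.2 kcal/mol for a reaction energy on its own: at least double; the counts compare one setting with the other and give no verdict on the harmonic treatment.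

For this pair the rule is off by 0.3 kcal/mol, a miss within the 0.6 kcal/mol that covers eight pairs in ten; the ranking is the same both times: the oxazol-2-yl member lies lower in electronic energy and in the zero-point-corrected energy.

How often such an estimate holds was counted on some computed cases of the class; for further cases it may hold less often.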